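Two methoxy groups and a ketone carbonyl are what catch the eye on the left of this drawing: `CO[C:9]1=[C:2](OC)[C@H:7]2CC[C@@H:3]1[C:5]2=[O:8]>>CO[C:9]1=[CH:3]CC[CH:7]=[C:2]1OC.[C-:5]#[O+:8]`. The step drawn here, read from left to right, is a cheletropic loss of carbon monoxide from a cyclic ketone to a diene. The reactant is a bicyclic ketone built on a six-membered carbon ring. C9 and C2 share that ring's carbon-carbon double bond, and each carries one methoxy group. Next to them stand C7, bonded to C2, and C3, bonded to C9, each bearing one hydrogen. Two methylene carbons, bonded to each other, link C7 to C3 along the other side of the ring. The carbonyl carbon C5, double-bonded to O8, spans the ring: it is bonded to both C7 and C3 and carries no other group. C7-C5 breaks and C3-C5 breaks. C7-C2 rises to a double bond, C9-C3 rises to a double bond, C5-O8 rises to a triple bond, and C2-C9 drops to a single bond. C5 and O8 leave as carbon monoxide, `[C-]#[O+]`. The other product is `CO[C:9]1=[CH:3]CC[CH:7]=[C:2]1OC`, a cyclic diene with C2 and C9 as its inner carbons and C7 and C3 as its ends. The level is B3LYP-D3(BJ)/def2-SVP throughout, and the kind of energy is electronic; a barrier is counted from the reactant at its lowest located minimum; the geometries are those optimised in the gas phase, and a solvent model enters by single-point energies on them. From a conductor-like polarizable continuum model of acetonitrile to the SMD (solvation model based on density) continuum model of acetonitrile this step's barrier goes from 35.1 kcal/mol to 36.3 kcal/mol, a shift of +1.2 kcal/mol with the change of model. Across the 453 steps counted in this class, this change of model moves the barrier by +1.3 kcal/mol in the median; +1.0 kcal/mol to +2.1 kcal/mol covers eight of ten steps; this step, itself counted, lies within that span. For a further step that belongs to this class, the class's rule gives that step's barrier in the SMD model of acetonitrile as the one in the conductor-like model of acetonitrile plus 1.3 kcal/mol, in most cases within 0.8 kcal/mol, the farthest that the span runs from its median; the margin is as wide as the shift scatters in the class and says nothing of a model's accuracy; with 0.8 kcal/mol of margin on 1.3 kcal/mol, eight cases of ten share the sign of the shift, while its size runs from +1.0 kcal/mol to +2.1 kcal/mol. Worked through for this step, 35.1 kcal/mol plus 1.3 kcal/mol equals 36.4 kcal/mol, and the calculation in the SMD model of acetonitrile has 36.3 kcal/mol; the gap, 0.1 kcal/mol, lies inside the margin; without the 1.3 kcal/mol of the rule the gap is 1.2 kcal/mol.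

How often such an estimate holds was counted on some computed cases of the class; for further cases it may hold less often.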